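`C[Se@@:6]([CH2:2][C:8](c1ccccc1)=[CH2:7])=[O:9]`

Se6 carries a methyl group and the oxygen O9, and its third bond runs to the methylene carbon C2. C2 is bonded to C8, which bears a phenyl group and is double-bonded to the terminal methylene carbon C7. The phenyl group therefore stands on the central carbon of the three-carbon unit, and neither end of that unit carries it. The step as drawn is `C[Se@@:6]([CH2:2][C:8](c1ccccc1)=[CH2:7])=[O:9]>>C[Se:6][O:9][CH2:7][C:8](c1ccccc1)=[CH2:2]`.

As drawn, from left to right, this step is a [2,3]-sigmatropic rearrangement of an allylic sulfoxide or selenoxide (the Mislow-Evans type).

From the drawing, C7-O9 forms and C2-Se6 breaks. C8-C2 rises to a double bond, C7-C8 drops to a single bond, and Se6-O9 drops to a single bond. The reacting atoms Se6, C2, C8, C7 and O9 form a ring of five atoms at the transition state.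

From the structures one would expect the polarized selenium-oxygen bond to offer a nucleophilic oxygen. The forecaster reasoned that the selenium-carbon bond would be weak and easy to stretch, and it expected an easy step. The forecaster thought the phenyl group would add only a slight stabilisation at the transition state. The selenium-carbon bond was expected to be appreciably stretched there. The forming carbon-oxygen bond should still be long, since the carbon would only begin to pyramidalize. The forecaster reasoned that selenium-carbon bonds would lose bond order quickly on stretching, and that the forming contact would hold a small fraction of its final bond order. It expected C2-Se6 to be further along than C7-O9.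

Next comes the saddle point itself. The calculation locates a transition state with a single imaginary frequency of 279i cm-1. The optimised structure has C7-O9 at 2.11 Å and C2-Se6 at 2.47 Å at the transition state. The two bonds have their end points at C2-Se6 at 2.02 Å at the reactant end of the path and C7-O9 at 1.42 Å at the product end of the path.

The blind forecast of 2.05 Å for C7-O9 at the transition state came out 0.06 Å too short, which counts as a hit. As for the breaking bond, the forecast of 2.35 Å for C2-Se6 came out 0.12 Å too short, which counts as a hit.

How far has each bond come? Here by bond order is meant the Wiberg bond order in the IAO basis, by charge the IAO charge, at B3LYP-D3(BJ)/def2-SVP. In the calculation, C7-O9 stands at 33% of its change in bond order at the transition state, and C2-Se6 stands at 46% of its change in bond order. The blind forecast that C2-Se6 would be further along than C7-O9 at the transition state has the numbers leaning in its favour: they put C2-Se6 ahead, though not by enough on every measure for a firm call. The bonds between the other ring atoms carry a bond order of 1.36 for C8-C2 at the transition state, a bond order of 1.46 for C7-C8 and a bond order of 1.17 for Se6-O9.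

Where on the path does this point lie? On average the two forming and breaking bonds stand at 40% of their change in bond order, with a synchronicity of 0.83 at the transition state. This is an early transition state, and along the path the bonds change in one stage.

That leaves the energies. The level is PBE0-D3(BJ)/def2-TZVP//B3LYP-D3(BJ)/def2-SVP in the gas phase and the energies are given in electronic energy, unless something else is named; a barrier is counted from the reactant at its lowest located minimum. The calculation gives a barrier in electronic energy above the reactant at its lowest located minimum at PBE0-D3(BJ)/def2-TZVP//B3LYP-D3(BJ)/def2-SVP in the gas phase that comes to 15.2 kcal/mol. The blind forecast of 12.0 kcal/mol for the barrier in electronic energy above the reactant at its lowest located minimum at PBE0-D3(BJ)/def2-TZVP//B3LYP-D3(BJ)/def2-SVP in the gas phase came out 3.2 kcal/mol too low. The step ends with a reaction energy in electronic energy between the separate, relaxed molecules of the two sides at PBE0-D3(BJ)/def2-TZVP//B3LYP-D3(BJ)/def2-SVP in the gas phase that comes to -9.8 kcal/mol.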